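The bonds to be made and broken lie between the labelled atoms of this reaction: `Cl[C:4]1=[CH:5][CH:6]=[CH:3]C1.C[CH:8]=[O:2]>>C[C@@H:8]1[C@@:4]2(Cl)C[C@H:3]([CH:6]=[CH:5]2)[O:2]1`. As drawn, from left to right, this step is a hetero-Diels-Alder reaction of a diene with a heterodienophile. C4-C8 and C3-O2 have to form; C8-O2, C4-C5 and C6-C3 each drop to a single bond, and C5-C6 rises to a double bond. The diene is a chlorinated cyclopentadiene, a five-membered carbon ring in which a methylene group links the diene ends C3 and C4. C4 carries the chlorine and C3 a hydrogen. The heterodienophile is acetaldehyde: its carbonyl carbon C8 carries a methyl group and a hydrogen, and its carbonyl oxygen O2 carries no further group. The product is a bridged bicycle in which O2 is an ether oxygen between C3 and C8, and the methylene group and the C8 and O2 pair each span C3 and C4. C4 now carries chlorine and three carbons.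

Both barriers count from the separated molecules, at B3LYP-D3(BJ)/def2-SVP, with geometries and harmonic frequencies of that level, as ideal gases at 298.15 K and 1 atm each; in this class two molecules meet at the saddle point. To reach a free energy of activation the electronic barrier is corrected for zero-point energy, for thermal enthalpy and, through minus the temperature times its change, for entropy. This step's barrier is 16.8 kcal/mol in electronic energy and 32.6 kcal/mol in free energy: a correction of +15.8 kcal/mol. +14.5 kcal/mol is the entropy term by itself: where two molecules moved and turned freely, one unit does so at the saddle point, and the rest has become vibration. Four in five of 630 counted steps of the class show a correction from +14.2 kcal/mol to +15.9 kcal/mol, median +15.1 kcal/mol; this step's correction lies inside that range. With only the electronic barrier of a further step in hand: add 15.1 kcal/mol, keep 0.9 kcal/mol as margin; at least four of five counted steps lay inside. 16.8 kcal/mol plus 15.1 kcal/mol makes 31.9 kcal/mol; computed: 32.6 kcal/mol; the gap, 0.7 kcal/mol, lies inside the margin.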